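The forecaster could see the structures, the bonds that change, the level and the medium. It could not see a single number from the calculation, so it had the drawing to go on and nothing else.

The step as drawn is `COC(=O)[C:7]#[N+:9][N-:5]C.CCCC[C:2]#[CH:1]>>CCCC[c:2]1[c:7](C(=O)OC)[n:9][n:5](C)[cH:1]1`. The step drawn here, read from left to right, is a 1,3-dipolar cycloaddition of a nitrile imine to an alkyne. Partner A is `C[N-:5][N+:9]#[C:7]C(=O)OC`, which bears N5, C7 and N9, and partner B is `[CH:1]#[C:2]CCCC`, which bears C1 and C2.

Read the drawing atom by atom. In partner A, C7 is triply bonded to N9, and N9 is joined to N5. The ester group stands on C7 and the methyl group on N5. As drawn, N9 bears a formal positive charge and N5 a formal negative one. In partner B, C2 and C1 are joined by a triple bond, the butyl chain stands on C2, and C1 carries a hydrogen. Two bonds form, C7-C2 and N5-C1, and a ring of five atoms closes, with C7, N9, N5, C1 and C2 in it.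

The forecaster reasoned that two strong new bonds and the new ring should make the step strongly exothermic. From that it expected an early transition state with both forming bonds still long.

The forecaster thought that the ester group should make C7 the electrophilic end of the dipole. The forecaster argued that C7 should prefer the unsubstituted carbon C1. The forecaster reasoned that the path drawn would pay an electronic penalty and a second penalty, with the ester group next to the butyl chain. The forecaster judged that the barrier should lie above that of the opposite orientation, and it guessed a figure in electronic energy from the separated molecules.

The forecaster assumed that the carbon-carbon bond would normally be somewhat more advanced. It reasoned that the hindrance at C2 would hold that bond back. The two distances should therefore stand close, with C7-C2 slightly the shorter.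

Now to the calculation. Here the level is ωB97M-V/def2-TZVP//B3LYP-D3(BJ)/def2-SVP in the gas phase, energies are told in electronic energy and a barrier is measured from the separated molecules, save where something else is named.

First come the frontier orbitals of the two partners. The gap from the HOMO of partner B to the LUMO of partner A at B3LYP-D3(BJ)/def2-SVP, 6.0 eV, is smaller than the gap from the HOMO of partner A to the LUMO of partner B at B3LYP-D3(BJ)/def2-SVP, 7.7 eV.

Next comes what the two molecules spend on reaching the saddle point, and what they get back from each other there. The electronic distortion energy of partner A at B3LYP-D3(BJ)/def2-SVP in the gas phase, 12.0 kcal/mol, is larger than that of partner B, 5.7 kcal/mol. Set against this stands an electronic interaction energy of -12.5 kcal/mol between the two distorted partners at the transition state at B3LYP-D3(BJ)/def2-SVP in the gas phase.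

Now the height of the climb. A first estimate is a barrier of 5.1 kcal/mol at B3LYP-D3(BJ)/def2-SVP in the gas phase, in electronic energy, above the separated molecules. The figure to weigh is a barrier of 9.1 kcal/mol at ωB97M-V/def2-TZVP//B3LYP-D3(BJ)/def2-SVP in the gas phase, in electronic energy, above the separated molecules. The blind forecast of 15.0 kcal/mol for the barrier in electronic energy above the separated molecules at ωB97M-V/def2-TZVP//B3LYP-D3(BJ)/def2-SVP in the gas phase proved 5.9 kcal/mol too high.

For the step as a whole, the calculation gives a reaction energy of -115.1 kcal/mol at ωB97M-V/def2-TZVP//B3LYP-D3(BJ)/def2-SVP in the gas phase, in electronic energy, between the separate, relaxed molecules of the two sides.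

Then the geometry of the saddle point, one new bond at a time. The optimised structure has a C7-C2 distance of 2.33 Å at the transition state. The forecast of 2.28 Å for C7-C2 proved 0.05 Å too short, which counts as a hit. The other new bond comes to an N5-C1 distance of 2.43 Å. The forecast of 2.38 Å for N5-C1 proved 0.05 Å too short, which counts as a hit. For scale, the path ends with a C7-C2 distance of 1.43 Å at the product end of the path and an N5-C1 distance of 1.37 Å.

Lengths are one ruler, and the electrons give another. Bond orders are Wiberg bond orders in the IAO basis, at B3LYP-D3(BJ)/def2-SVP. The two new bonds show a C7-C2 bond order of 0.22 at the transition state and an N5-C1 bond order of 0.18. The bonds already present in the partners show an N9-N5 bond order of 1.54, a C7-N9 bond order of 1.98 and a C2-C1 bond order of 2.63. Setting the two new bonds side by side gives a synchronicity of 0.90 at the transition state. C7-C2 stands at 18% of its change in bond order at the transition state, and N5-C1 stands at 14% of its change in bond order. On average the two forming bonds stand at 16% of their change in bond order. As to where the saddle point lies along the path, the blind forecast that the transition state would be early holds: the saddle point is early.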